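The forecaster thought at once of the ring that these two molecules would close. Here is the step as drawn, so that you can look at it with the same eyes: `CC(=O)[CH:6]=[N+:9]=[N-:5].C[C:3]#[CH:1]>>CC(=O)[C@@H:6]1[N:9]=[N:5][CH:1]=[C:3]1C`. As drawn, from left to right, this step is a 1,3-dipolar cycloaddition of a diazo compound to an alkyne. Partner A is `CC(=O)[CH:6]=[N+:9]=[N-:5]`, which bears N5, C6 and N9, and partner B is `[CH:1]#[C:3]C`, which bears C1 and C3.

Read the labels with me. C6 carries the acetyl group and one hydrogen, and it is bonded to N9. N9 is the middle nitrogen and N5 the end nitrogen. On the other molecule, C3 carries the methyl group and C1 carries one hydrogen. Which bonds are new? C6-C3 forms and N5-C1 forms, and a ring of five atoms closes. In the drawing C6-N9 drops to a single bond, and C3-C1 goes from a triple bond to a double bond.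

Now, what would you forecast from that alone? The forecaster judged propyne to be an unactivated alkyne. It judged the diazo compound to be a dipole of moderate reactivity, and it inferred the height of the barrier from those two judgements. For the two new bonds, the forecaster expected C6-C3 to be the shorter at the saddle point, because a nitrogen-carbon bond should be longer-range and weaker in its early stages, and because the dipole carbon should be the most nucleophilic centre. It also expected a central transition state, with both new bonds still long while the alkyne should have begun to bend.

So, to the calculation. It locates a saddle point with a single imaginary frequency of 491i cm-1, and the path has a single stage. How long are the forming bonds there? The optimised structure has C6-C3 measuring 2.28 Å at the transition state. The forecast of 2.22 Å for C6-C3 is 0.06 Å shorter than the calculated value and counts as a hit. At the nitrogen end you find N5-C1 measuring 2.18 Å. For that bond, the forecast of 2.42 Å for N5-C1 is 0.24 Å longer than the calculated value. The forecast that C6-C3 would be the shorter of the two new bonds at the saddle point does not hold. The finished ring has C6-C3 measuring 1.50 Å at the product end of the path and N5-C1 measuring 1.42 Å.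

How far have the bonds come at the saddle point? The bond orders are of Wiberg's kind, in the IAO basis, at B3LYP-D3(BJ)/def2-SVP. The new contacts show a C6-C3 bond order of 0.29 at the transition state and an N5-C1 bond order of 0.33. Look also at the bonds inside the partners: the saddle point has a C6-N9 bond order of 1.25, a C3-C1 bond order of 2.51 and an N9-N5 bond order of 2.27. The two forming bonds have made 29% of their change in bond order on average, and at the transition state, N5-C1 and C6-C3 are about equally far along. Which contact carries the motion over the saddle point? C6-C3 makes up 58% of the stretching of the two forming bonds in the imaginary mode, and N5-C1 makes up 42% of the stretching of the two forming bonds in the imaginary mode. The blind forecast that the transition state would be central does not hold: the saddle point is early.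

Now for the energies. What follows is electronic energy at ωB97M-V/def2-TZVP on geometries from B3LYP-D3(BJ)/def2-SVP in the gas phase, with each barrier counted from the complex of the two partners, wherever nothing else is named. Which pair of frontier orbitals do you look at? The gap from the HOMO of partner B to the LUMO of partner A at B3LYP-D3(BJ)/def2-SVP, 5.1 eV, is smaller than the gap from the HOMO of partner A to the LUMO of partner B at B3LYP-D3(BJ)/def2-SVP, 8.2 eV. That comparison rests on the HOMO of partner B at -7.3 eV at B3LYP-D3(BJ)/def2-SVP and the LUMO of partner A at -2.2 eV at B3LYP-D3(BJ)/def2-SVP.

What does it cost the partners to take up the shape of the saddle point, and what do they get back? The 22.3 kcal/mol of electronic energy to distort partner A, the 11.3 kcal/mol of electronic energy to distort partner B and the electronic interaction energy of -17.9 kcal/mol between them add up to the barrier of 15.7 kcal/mol in electronic energy above the separated molecules at B3LYP-D3(BJ)/def2-SVP in the gas phase. What happens when you put a continuum around the molecules? At B3LYP-D3(BJ)/def2-SVP, in electronic energy, the SMD (solvation model based on density) continuum model of toluene in place of the gas phase raises the barrier, counted from the separated molecules, by 1.6 kcal/mol. With the other medium, at B3LYP-D3(BJ)/def2-SVP, in electronic energy, the SMD (solvation model based on density) continuum model of acetonitrile in place of the gas phase raises the barrier, counted from the separated molecules, by 2.9 kcal/mol. The balance of the whole step is a reaction energy of -43.6 kcal/mol in electronic energy between the minima at the two ends of the path at ωB97M-V/def2-TZVP//B3LYP-D3(BJ)/def2-SVP in the gas phase.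

And how high is the climb from the complex? One functional on the same structures gives a barrier that comes to 20.8 kcal/mol in electronic energy above the complex of the two partners at PBE0-D3(BJ)/def2-SVP//B3LYP-D3(BJ)/def2-SVP in the gas phase. Another shows a barrier that comes to 25.0 kcal/mol in electronic energy above the complex of the two partners at M06-2X/6-311+G(d,p)//B3LYP-D3(BJ)/def2-SVP in the gas phase. Last comes a barrier that comes to 24.7 kcal/mol in electronic energy above the complex of the two partners at ωB97M-V/def2-TZVP//B3LYP-D3(BJ)/def2-SVP in the gas phase. The blind forecast of 19.0 kcal/mol for the barrier in electronic energy above the complex of the two partners at ωB97M-V/def2-TZVP//B3LYP-D3(BJ)/def2-SVP in the gas phase lies 5.7 kcal/mol under the calculated value.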